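Let us start with what the forecaster could see, and what not. It could see the two drawn structures, the list of bonds that change, and the method to be used. It saw no energy, no length and no bond order from the calculation. You are in the same position for the next few minutes, so look at the structures with me.

The reactant is `NC(=O)C(N)=O`, two amide units joined carbon to carbon; with labels it reads `N[C:1](=O)[C:6](N)=[O:5]`. The product is `N[C:1](=O)[O:5][C-:6]=[NH2+]`. What has to happen? O5 is the carbonyl oxygen on C6. A new bond O5-C1 forms. The central bond C6-C1 breaks. The carbamoyl group on C1 therefore moves from carbon to the neighbouring oxygen, and the three atoms C1, C6 and O5 are the ones that react. In the product as drawn, C6 carries a formal negative charge and its nitrogen a formal positive one.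

How did the forecast run from there? The forecaster reasoned that a strong bond between two carbonyl carbons would have to be given up. It thought that the product, with C6 left short of bonds, should lie high above the reactant, even with help from the amino group next to it. The forecaster argued that neither nitrogen could make the shift cheap, and that the missing solvent would give no relief for the separated charges. A very costly barrier was therefore expected. The forecaster concluded that the transition state should look like the product, that the carbon-carbon bond would be stretched a long way there, and that the new carbon-oxygen bond would already be close to its final length.

Now to the calculation, and geometry comes before energy. At the saddle point the reacting atoms close a ring of three atoms, and the structure has a single imaginary frequency of 538i cm-1. How long is the new bond there? The optimised saddle point shows O5-C1 measuring 1.63 Å at the transition state. The forecast of 1.75 Å for O5-C1 was 0.12 Å too long, which counts as a hit. For scale, the same pair of atoms ends as O5-C1 measuring 1.41 Å at the product end of the path.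

Next, the bond that is given up. It starts as C6-C1 measuring 1.55 Å at the reactant end of the path, and the saddle point has C6-C1 measuring 1.74 Å at the transition state. On that distance, the forecast of 1.95 Å for C6-C1 was 0.21 Å too long.

Lengths are one way to look at a bond, and bond orders are another. A word on terms: by bond order is meant the Wiberg bond order in the IAO basis, by charge the IAO charge. The two bonds of the shift carry a bond order of 0.51 for O5-C1 at the transition state and a bond order of 0.52 for C6-C1. The third side of the ring has a bond order of 1.39 for C6-O5. How much of the way is that? O5-C1 stands at 54% of its change in bond order. C6-C1 stands at 40% of its change in bond order. Over both, the two forming and breaking bonds have made 47% of their change in bond order on average, with a synchronicity of 0.85 at the transition state. In addition, along the path the bonds change in one stage. Where does that place the saddle point on the path? The blind forecast that the transition state would be late does not hold: the saddle point is central.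

You may also ask where the charge goes. C6 carries 0.38 e on C6 at the reactant end of the path and then 0.15 e on C6 at the transition state. For C1 the pair is 0.38 e on C1 at the reactant end of the path and 0.55 e on C1 at the transition state. On the oxygen you find -0.49 e on O5 at the reactant end of the path and -0.39 e on O5 at the transition state.

That leaves the energies, and they need a convention: the level is B3LYP-D3(BJ)/def2-SVP in the gas phase and the energies are given in electronic energy, unless something else is named; a barrier is counted from the minimum at the reactant end of the path. How does the product compare with the reactant? The two ends of the path are separated by a 44.1 kcal/mol reaction energy in electronic energy between the minima at the two ends of the path at B3LYP-D3(BJ)/def2-SVP in the gas phase. And how high is the climb to the three-atom ring? The computed path has a 75.7 kcal/mol barrier in electronic energy above the minimum at the reactant end of the path at B3LYP-D3(BJ)/def2-SVP in the gas phase. As to that height, the blind forecast of 70.0 kcal/mol for the barrier in electronic energy above the minimum at the reactant end of the path at B3LYP-D3(BJ)/def2-SVP in the gas phase was 5.7 kcal/mol too low.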